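Study notes, azide step. At the reactant end every bond still stands as drawn in the two partners, the azide `[N-]=[N+]=Nc1cccc(F)c1` and the alkene `C=CN(C)C`. Labelled, the whole step is `Fc1cccc([N:6]=[N+:5]=[N-:2])c1.CN(C)[CH:1]=[CH2:8]>>CN(C)[C@@H:1]1[N:2]=[N:5][N:6](c2cccc(F)c2)[CH2:8]1`. As drawn, from left to right, this step is a 1,3-dipolar cycloaddition of an azide to an alkene.

Go through the azide chain atom by atom. N6 carries the aryl ring, whose fluorine sits meta to that nitrogen. N5 is the middle atom, with the formal plus charge, and N2 is the terminal atom, with the formal minus charge. In the alkene, C1 carries the dimethylamino group and C8 is the methylene end. Two bonds form: N6-C8 and N2-C1. On the product side, C8-C1 drops to a single bond, and N6-N5 drops to a single bond. N2 and N5 are drawn double on both sides of the arrow. The formal plus on N5 and the formal minus on N2 are gone in the drawn product. The product `CN(C)[C@H:1]1[CH2:8][N:6](c2cccc(F)c2)[N:5]=[N:2]1` has a five-membered ring with three nitrogens and two carbons. C1 keeps its dimethylamino group, N6 keeps the aryl ring, and C8 stands between C1 and N6 as a methylene. No hydrogen moves, and the product holds every atom of both partners. The atoms of the aryl ring and the two methyl groups carry no labels, and none of their bonds is drawn as changing.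

Conventions, for when I come back to this: energies are given in electronic energy at B3LYP-D3(BJ)/def2-SVP in the gas phase and a barrier is counted from the complex of the two partners, unless something else is named. Also, the charges are IAO charges and the bond orders are of Wiberg's kind, in the IAO basis. The path runs in one stage.

Where does the transition state lie? 44% of the stretch of the path in which the bonds change lies before the transition state.

How high does it stand? The calculation gives a barrier of 22.5 kcal/mol at B3LYP-D3(BJ)/def2-SVP in the gas phase, in electronic energy, above the complex of the two partners. Beside it comes a barrier of 27.0 kcal/mol at ωB97M-V/def2-TZVP//B3LYP-D3(BJ)/def2-SVP in the gas phase, in electronic energy, above the complex of the two partners.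

How far have the two new bonds come at that saddle point? At the transition state the two forming bonds stand, on average, at 36% of their change in bond order; under 40% counts as early and over 60% as late, so it is early; the per cent of the stretch measures something else, the place on the way.

Now watch the distances N6-C8 and N2-C1. The point at 50% of the stretch of the path in which the bonds change has an electronic energy at B3LYP-D3(BJ)/def2-SVP in the gas phase of 22.1 kcal/mol above the complex of the two partners, with 2.00 Å for N6-C8 (bond order 0.46), 2.15 Å for N2-C1 (0.39).

Stay with N6-C8 and N2-C1. The point at 97% of that stretch has an energy of -8.4 kcal/mol, with 1.52 Å for N6-C8 (bond order 0.94), 1.64 Å for N2-C1 (0.85).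

The point at 97% of that stretch is not the path's end: its energy stands 9.6 kcal/mol above the minimum at the product end of the path. The step comes out with a -18.0 kcal/mol reaction energy at B3LYP-D3(BJ)/def2-SVP in the gas phase, in electronic energy, between the minima at the two ends of the path.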